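The forecaster saw the structures, the bonds that change, the level and the medium, and it saw no number from the calculation. The step as drawn is `C[N:7](C)[C:3](=O)[C@@H:6](C)[NH:8]O>>C[N:7](C)[C@@H:6](C)[C:3](=O)[NH:8]O`. On the left, N7 of the dimethylamino group is bonded to the carbonyl carbon C3, and N8 of the hydroxylamino group is bonded to C6. On the right the two nitrogens have traded places: C6-N7 and N8-C3 form, while C6-N8 and N7-C3 break.

How high should this exchange stand? The forecaster pictured a ring of C3, C6, N7 and N8 with both nitrogens bridging the two carbons. It reasoned that no base, proton relay or solvent would help. It argued that the nitrogens would have to stand roughly midway between the carbons with their lone pairs shared across both. It expected a barrier above that of any ordinary nucleophilic substitution.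

Where on the path should the transition state lie? The forecaster judged that reactant and product would be close in energy with amide conjugation present in both. It concluded that a step of that kind should have a central transition state.

What lengths should go with that point? The forecaster expected the forming C6-N7 to be stretched there. It expected the breaking N7-C3 to be somewhat shorter than C6-N7, since that bond should start short through amide conjugation.

The calculation comes next, and energy is the first matter. Energies are given in electronic energy at ωB97M-V/def2-TZVP//B3LYP-D3(BJ)/def2-SVP in the gas phase, unless something else is named, and a barrier is counted from the minimum at the reactant end of the path. For this exchange of nitrogens the calculation gives a barrier of 98.1 kcal/mol in electronic energy above the minimum at the reactant end of the path at ωB97M-V/def2-TZVP//B3LYP-D3(BJ)/def2-SVP in the gas phase. The blind forecast of 60.0 kcal/mol for the barrier in electronic energy above the minimum at the reactant end of the path at ωB97M-V/def2-TZVP//B3LYP-D3(BJ)/def2-SVP in the gas phase lies 38.1 kcal/mol under the calculated value.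

The new bond to C6 ends with a C6-N7 distance of 1.46 Å at the product end of the path, and the optimised structure has a C6-N7 distance of 2.34 Å at the transition state. The forecast of 2.10 Å for C6-N7 is 0.24 Å shorter than the calculated value.

The amide bond on the other side starts with an N7-C3 distance of 1.37 Å at the reactant end of the path, and the saddle point shows an N7-C3 distance of 1.49 Å at the transition state. The forecast of 1.90 Å for N7-C3 is 0.41 Å longer than the calculated value.

What of the other two bonds in the ring? The old bond of the hydroxylamino nitrogen has a C6-N8 distance of 1.46 Å at the reactant end of the path and then a C6-N8 distance of 2.23 Å at the transition state. Its new bond to the carbonyl carbon has an N8-C3 distance of 1.53 Å and then an N8-C3 distance of 1.38 Å at the product end of the path. At the transition state both nitrogens thus stand closer to C3 than to C6, not roughly midway as the forecaster expected.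

Which motion carries the molecule over the top? The saddle point has a single imaginary frequency of 284i cm-1. C6-N8 makes up 68% of the stretching of the four forming and breaking bonds in the imaginary mode, and C6-N7 makes up 21% of the stretching of the four forming and breaking bonds in the imaginary mode. N8-C3 makes up 7% of the stretching of the four forming and breaking bonds in the imaginary mode, and N7-C3 makes up 5% of the stretching of the four forming and breaking bonds in the imaginary mode.

What happens to the charge on the reacting atoms? Charges are IAO charges and bond orders are Wiberg bond orders in the IAO basis, at B3LYP-D3(BJ)/def2-SVP. The path has -0.03 e on C6 at the reactant end of the path and then 0.06 e on C6 at the transition state. For the carbonyl carbon the same two points give 0.39 e on C3 at the reactant end of the path and then 0.43 e on C3 at the transition state. For the dimethylamino nitrogen they give -0.16 e on N7 at the reactant end of the path and then -0.22 e on N7 at the transition state.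

How far has each bond come at the saddle point? Around N7, C6-N7 has covered 22% of the way to its product bond order, and N7-C3 has covered 31% of the way to its product bond order. Around N8, C6-N8 has covered 68% of the way to its product bond order, and N8-C3 has covered 67% of the way to its product bond order. On average the four forming and breaking bonds stand at 47% of their change in bond order. The blind forecast that the transition state would be central holds: the transition state is central.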